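I start with what is drawn. The diene is `C[C:6](=[CH2:7])/[CH:9]=[CH:3]/Cl`. C7 is its methylene end and C6 carries a methyl group. C9 links C6 to C3, and C3 carries a chlorine atom. The alkyne is `O=[N+]([O-])[C:2]#[C:4]C(F)(F)F`. C2 and C4 share the triple bond. C2 carries the nitro group and C4 carries the trifluoromethyl group.

The diene has two ends and the alkyne has two carbons, so there are two ways to join them. I write down one pairing as path 2: `C[C:6](=[CH2:7])/[CH:9]=[CH:3]/Cl.O=[N+]([O-])[C:2]#[C:4]C(F)(F)F>>C[C:6]1=[CH:9][C@H:3](Cl)[C:2]([N+](=O)[O-])=[C:4](C(F)(F)F)[CH2:7]1`. Here C7-C4 forms and C3-C2 forms. The chlorine-bearing carbon ends up beside the nitro-bearing carbon. The other pairing is path 1: `C[C:6](=[CH2:7])/[CH:9]=[CH:3]/Cl.O=[N+]([O-])[C:2]#[C:4]C(F)(F)F>>C[C:6]1=[CH:9][C@@H:3](Cl)[C:4](C(F)(F)F)=[C:2]([N+](=O)[O-])[CH2:7]1`. Here C7-C2 forms and C3-C4 forms. The chlorine-bearing carbon now ends up beside the carbon with the trifluoromethyl group. Either way the product holds a ring of six carbons. In both rings C6-C9 rises to a double bond, while C7-C6 and C9-C3 drop to single bonds and C2-C4 drops from a triple to a double bond.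

Now, what would one expect from the structures alone? One would expect a normal-demand cycloaddition between an electron-rich diene and a strongly electron-poor alkyne. The forecaster reasoned that the barrier would depend mainly on how well the large frontier coefficients would line up in the forming bonds. It reasoned that the methyl group on C6 would push density toward C7. It reasoned that the chlorine atom on C3 would polarise the diene the same way. C7 should then be the nucleophilic terminus. The nitro group was thought to be a far stronger acceptor than the trifluoromethyl group. C4 should then be the most electrophilic carbon of the alkyne. Path 1 should pair C7 with the weaker electrophilic carbon C2 and should leave C3 to attack C4. The forecaster thought that this mismatch would raise the barrier. The forecaster expected that path 2 would have the lower barrier, and it guessed a size for the gap between the two.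

The setting, unless another is named: electronic energy, ωB97M-V/def2-TZVP//B3LYP-D3(BJ)/def2-SVP, the gas phase, with a barrier measured from the separated molecules. The blind forecast that path 2 would have the lower barrier holds: the barrier in electronic energy above the separated molecules at ωB97M-V/def2-TZVP//B3LYP-D3(BJ)/def2-SVP in the gas phase on path 1, 10.4 kcal/mol, is higher than that on path 2, 8.7 kcal/mol. On the size of the gap, the blind forecast of 2.5 kcal/mol for the gap by which path 2 would lie below the other, both barriers taken in electronic energy above the separated molecules at ωB97M-V/def2-TZVP//B3LYP-D3(BJ)/def2-SVP in the gas phase, came out 0.8 kcal/mol too large, which counts as a hit.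

Next I go to the saddle points. The charges are IAO charges and the bond orders are of Wiberg's kind, in the IAO basis, at B3LYP-D3(BJ)/def2-SVP. I take path 2 and look at its reacting atoms. They form a ring of six atoms at the transition state. In the calculation, C3-C2 at the transition state of path 2, 2.66 Å, is longer than C7-C4, 2.18 Å. I commit to that picture of the geometry: C7-C4 is further along than C3-C2 at the transition state of path 2.

I turn to path 1. Its reacting atoms also form a ring of six atoms at the transition state. For this path, C3-C4 at the transition state of path 1, 2.63 Å, is longer than C7-C2, 2.17 Å. How far has each path come at its saddle point? The transition state is early in both paths.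

I set the two barriers side by side. The barrier in electronic energy above the separated molecules at ωB97M-V/def2-TZVP//B3LYP-D3(BJ)/def2-SVP in the gas phase of path 2 lies 1.7 kcal/mol below that of path 1. Path 2 is favoured over path 1, of the paths computed.

Where do the two transition states differ? I begin at the diene ends: the two paths are about the same in the charge on C7 and the charge on C3, all at the transition state. The alkyne carbons come next. Path 2 shows -0.08 e on C4 at the transition state of path 2 and 0.01 e on C2. Path 1 shows -0.12 e on C4 at the transition state of path 1 and 0.02 e on C2.

I move on to the two rings themselves, `CC1=C[C@H](Cl)C([N+](=O)[O-])=C(C(F)(F)F)C1` and `CC1=C[C@@H](Cl)C(C(F)(F)F)=C([N+](=O)[O-])C1`. The reaction energy in electronic energy between the separate, relaxed molecules of the two sides at ωB97M-V/def2-TZVP//B3LYP-D3(BJ)/def2-SVP in the gas phase on path 1, -84.8 kcal/mol, and that on path 2, -85.0 kcal/mol, are about the same.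

One more look at the barriers remains. The barrier in electronic energy above the separated molecules at B3LYP-D3(BJ)/def2-SVP in the gas phase on path 2, 1.7 kcal/mol, is lower than that on path 1, 4.2 kcal/mol.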